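`O=[c:4]1[o:6][c:8](-c2ccc(Oc3ccccc3)s2)[n:5][s:7]1`

Look at what stays the same in both reactions. Each reactant has a five-membered ring with a carbonyl group, and that ring carries a thiophene. Inside the ring, C4 bears the carbonyl oxygen and is bonded to O6 and S7, S7 is bonded to N5, and C8 links N5, O6 and the thiophene. In both reactions, C8-O6 and S7-C4 break. Carbon dioxide leaves with C4 and O6, while C8, N5 and S7 remain as a chain on the thiophene. C4-O6 rises to a double bond, and C8-N5 ends as the triple bond of that chain.

What is different? One group. You have `O=[c:4]1[o:6][c:8](-c2ccc(Oc3ccccc3)s2)[n:5][s:7]1` with a phenoxy group and `N#Cc1ccc(-c2ccc(-[c:8]3[n:5][s:7][c:4](=O)[o:6]3)s2)cc1` with a 4-cyanophenyl group. Where does that group stand? It stands on the thiophene carbon across the ring sulfur from the carbon that carries C8. It is on no reacting atom and next to none. Does a change at that distance reach the barrier at all? And if it does, what do you find at each transition state?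

For the energies, take this as the common ground: what follows is electronic energy at ωB97M-V/def2-TZVP on geometries from B3LYP-D3(BJ)/def2-SVP in the gas phase wherever nothing else is named, with each barrier counted from the minimum at the reactant end of the path. What does the change do to the barrier? From the phenoxy member to the 4-cyanophenyl member the barrier in electronic energy above the minimum at the reactant end of the path at ωB97M-V/def2-TZVP//B3LYP-D3(BJ)/def2-SVP in the gas phase goes up by 2.5 kcal/mol, from 40.3 kcal/mol to 42.8 kcal/mol.

Now look inside the two transition states, and judge for yourself how they compare. For the bonds and atoms, charges are IAO charges and bond orders are Wiberg bond orders in the IAO basis, at B3LYP-D3(BJ)/def2-SVP. Begin where the thiophene joins the ring. C8 carries the thiophene, and the bond to ask about is C8-O6. How far has it come, and what charges sit on the reacting atoms? The two members are about the same in the share of its change in bond order that C8-O6 has made, the charge on C8, the charge on S7, the charge on C4 and the charge on O6, all at the transition state.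

Now turn to S7-C4, the breaking bond that does not touch C8. How far has it come? The share of its change in bond order that S7-C4 has made at the transition state of the phenoxy member, 45%, is smaller than that at the transition state of the 4-cyanophenyl member, 51%.

And how do the two breaking bonds stand within each reaction? At the transition state of the phenoxy member, S7-C4 is less advanced than C8-O6, and at the transition state of the 4-cyanophenyl member, C8-O6 is further along than S7-C4.

Where does the step end? The reaction energy in electronic energy between the minima at the two ends of the path at ωB97M-V/def2-TZVP//B3LYP-D3(BJ)/def2-SVP in the gas phase for the phenoxy member, 17.9 kcal/mol, and that for the 4-cyanophenyl member, 18.3 kcal/mol, are about the same.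

A second view of the climb closes the case, and here you have a barrier for the phenoxy member of 33.4 kcal/mol in electronic energy above the minimum at the reactant end of the path at B3LYP-D3(BJ)/def2-SVP in the gas phase. Beside it stands a barrier for the 4-cyanophenyl member of 34.4 kcal/mol in electronic energy above the minimum at the reactant end of the path at B3LYP-D3(BJ)/def2-SVP in the gas phase.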